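`C[C:8]([CH:5]=[CH2:7])=[CH2:3].N#C[C:9]#[C:4]C#N>>C[C:8]1=[CH:5][CH2:7][C:9](C#N)=[C:4](C#N)[CH2:3]1`

`C[Si](C)(C)[C:8]([CH:5]=[CH2:7])=[CH2:3].N#C[C:9]#[C:4]C#N>>C[Si](C)(C)[C:8]1=[CH:5][CH2:7][C:9](C#N)=[C:4](C#N)[CH2:3]1`

As drawn, from left to right, either reaction is a Diels-Alder reaction with an alkyne as the dienophile.

In the methyl member and the trimethylsilyl member alike, the alkyne partner is the same molecule: C9 and C4 are joined by a triple bond, and each carries one cyano group. The other partner in both is a diene, a chain of four carbons running C3, C8, C5, C7, with double bonds at C3-C8 and C5-C7. C3 and C7 are its two ends, both methylene carbons. Two new bonds form, C7-C9 and C3-C4, and no bond breaks outright. C8-C3 and C7-C5 each drop to a single bond, C5-C8 rises to a double bond, and C9-C4 goes from triple to double. The one thing changed is the group on C8: a methyl group in the methyl member, a trimethylsilyl group in the trimethylsilyl member. C8 is an inner carbon of the diene. It forms neither new bond itself, and it stands right next to C3, which does. C5, the other inner carbon, carries a hydrogen. Each product is a six-membered ring with double bonds at C5-C8 and C9-C4, a cyano group on each of C9 and C4, and the changed group still on C8.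

The barriers are given at B3LYP-D3(BJ)/def2-SVP, in the gas phase, all of them; a gap is called only where it is larger than 1.0 kcal/mol; each structure is optimised at B3LYP-D3(BJ)/def2-SVP, and the harmonic frequencies are computed on it at the same level; either member's barrier starts from the separated molecules; for the free energies every molecule counts as an ideal gas at 1 atm and 298.15 K; at the saddle point the two molecules move as one: of two molecules' translation and rotation only one molecule's is left, and the free energy counts that loss where the electronic energy does not.

In electronic energy the barrier is 10.8 kcal/mol for the methyl member and 8.5 kcal/mol for the trimethylsilyl member: the two lie 2.3 kcal/mol apart, and the trimethylsilyl member has the lower barrier.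

The methyl member comes to a barrier of 21.8 kcal/mol in free energy, the trimethylsilyl member to one of 19.7 kcal/mol; the trimethylsilyl member's is the lower by 2.1 kcal/mol.

The barriers move by +11.0 kcal/mol for the methyl member and by +11.2 kcal/mol for the trimethylsilyl member between electronic energy and free energy; with its sign, as the trimethylsilyl member's barrier less the methyl member's, the gap reads -2.3 kcal/mol and then -2.1 kcal/mol: a move of 0.2 kcal/mol.

Over 97 counted pairs, made of 133 reactions of this class, barriers move by 12.4 kcal/mol in the median, gaps by 0.3 kcal/mol, each taken without its sign; in eight of ten pairs the gap moves by 0.7 kcal/mol at most; 62 of the pairs have a gap that is called in electronic energy: in free energy the order is kept in 57 of these, turned round in none and too close to call in 5; this pair is one of those counted.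

As for a further pair of this class, take the gap in electronic energy as the estimate of the gap in free energy, usually to within 0.7 kcal/mol; a barrier by itself moves by 12.4 kcal/mol in the median, at least twice as far as a gap (0.3 kcal/mol); these numbers leave aside how near the harmonic treatment comes to the truth.

This pair's own move of the gap, 0.2 kcal/mol, lies within the 0.7 kcal/mol that covers eight cases of ten; the trimethylsilyl member has the lower barrier in electronic energy and in free energy alike: the order holds.

How often such an estimate holds was counted on some computed cases of the class; for further cases it may hold less often.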